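Let us start with what we can read off the board. `COC(=O)C[C@:6]12O[C@H:4]([CH:9]=[CH:5]1)[C:3](C(F)(F)F)=[C:7]2C(F)(F)F` is a bicyclic skeleton with an oxygen bridge between two bridgehead carbons, C6 and C4. C6 carries the side chain, a methylene with the methyl ester on it, and C4 carries a hydrogen. Two carbon bridges span the same bridgeheads. On one of them, C3 and C7 each hold a trifluoromethyl group, with C3 bonded to C4 and C7 bonded to C6. We will call that the fluorinated bridge. On the other, C9 and C5 hold hydrogens, with C9 bonded to C4 and C5 bonded to C6. We will call that the plain bridge.

The skeleton can open in two ways, and each way hands us a furan and an alkyne. The oxygen bridge stays in both, and its two carbon-oxygen bonds end up in the furan. One way, the fluorinated bridge leaves as an alkyne: `COC(=O)C[C@:6]12O[C@H:4]([CH:9]=[CH:5]1)[C:3](C(F)(F)F)=[C:7]2C(F)(F)F>>COC(=O)C[c:6]1o[cH:4][cH:9][cH:5]1.FC(F)(F)[C:3]#[C:7]C(F)(F)F`. Here C6-C7 and C4-C3 break, C6-C5 and C9-C4 gain double-bond character, C3-C7 rises to a triple bond, and C5-C9 drops to a single bond. The other way, the plain bridge leaves as ethyne: `COC(=O)C[C@:6]12O[C@H:4]([CH:9]=[CH:5]1)[C:3](C(F)(F)F)=[C:7]2C(F)(F)F>>COC(=O)C[c:6]1o[cH:4][c:3](C(F)(F)F)[c:7]1C(F)(F)F.[CH:5]#[CH:9]`. Now C6-C5 and C4-C9 break, C6-C7 and C3-C4 gain double-bond character, C5-C9 rises to a triple bond, and C7-C3 drops to a single bond. The furan from this second route keeps both trifluoromethyl groups along with the side chain.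

Look at the bonds that must go. On each route, one of them ends at the substituted bridgehead C6 and the other at C4, the bridgehead with the hydrogen. That leaves some open questions. Do the two breaking bonds of a route stretch to the same extent at its transition state? How high does each route go from the shared starting structure? And what sets the two saddle points apart?

By bond order is meant the Wiberg bond order in the IAO basis, by charge the IAO charge, at B3LYP-D3(BJ)/def2-SVP. We take the fluorinated bridge and look at its two breaking bonds: C6-C7 at the transition state of the loss of more substituted bridge path, 2.27 Å, is longer than C4-C3, 2.12 Å. We do the same for the plain bridge: C6-C5 at the transition state of the loss of less substituted bridge path, 2.15 Å, and C4-C9, 2.13 Å, are about the same.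

Now the heights of the two saddle points. Unless something else is named, an energy here is an electronic energy at ωB97M-V/def2-TZVP on geometries from B3LYP-D3(BJ)/def2-SVP in the gas phase, and a barrier is counted from the reactant at its lowest located minimum. With that settled, we write both barriers side by side: from the loss of more substituted bridge path to the loss of less substituted bridge path the barrier in electronic energy above the reactant at its lowest located minimum at ωB97M-V/def2-TZVP//B3LYP-D3(BJ)/def2-SVP in the gas phase goes up by 2.7 kcal/mol, from 38.2 kcal/mol to 40.9 kcal/mol. The loss of more substituted bridge path is favoured over the loss of less substituted bridge path, of the paths computed.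

What sets the two transition states apart? We begin with their position along each route. For the fluorinated bridge, the transition state of the loss of more substituted bridge path is late. For the plain bridge, the transition state of the loss of less substituted bridge path is central, and at the transition state of the loss of less substituted bridge path, C6-C5 and C4-C9 are about equally far along.

Next we turn to the charges. At the bridgeheads, the two paths are about the same in the charge on C6 and the charge on C4, all at the transition state. The departing fluorinated bridge carries a charge of -0.09 e on C3 at the transition state of the loss of more substituted bridge path and a charge of -0.12 e on C7. The departing plain bridge carries a charge of -0.20 e on C9 at the transition state of the loss of less substituted bridge path and a charge of -0.21 e on C5.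

Then we go on to the separated products, the furan and the alkyne of each route. The reaction energy in electronic energy between the separate, relaxed molecules of the two sides at ωB97M-V/def2-TZVP//B3LYP-D3(BJ)/def2-SVP in the gas phase on the loss of less substituted bridge path, 15.6 kcal/mol, is lower than that on the loss of more substituted bridge path, 27.6 kcal/mol.

We close the board with one final pair of barriers: the barrier in electronic energy above the reactant at its lowest located minimum at B3LYP-D3(BJ)/def2-SVP in the gas phase on the loss of less substituted bridge path, 36.2 kcal/mol, is higher than that on the loss of more substituted bridge path, 32.5 kcal/mol.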